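The step as drawn: `C1CC12[CH:1]=[CH:6][CH:9]=[CH:2]2.C[C:8](c1ccco1)=[S:4]>>C[C@@:8]1(c2ccco2)[C@@H:1]2C3(CC3)[C@@H:2]([CH:9]=[CH:6]2)[S:4]1`. What sits on the reacting atoms? C1 and C2 are the ends of the diene in the five-membered ring of `[CH:6]1=[CH:1]C2([CH:2]=[CH:9]1)CC2`, and each is bonded to the ring carbon shared with the cyclopropane ring. C6 and C9, the inner diene carbons, carry hydrogen alone. C8, in `C[C:8](=[S:4])c1ccco1`, bears a methyl group and a furan ring, and it is double-bonded to S4. Which bonds have to change? C1-C8 and C2-S4 are the new bonds; C8-S4 drops to a single bond, C1-C6 and C9-C2 drop to single bonds, and C6-C9 rises to a double bond.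

As drawn, from left to right, this step is a hetero-Diels-Alder reaction of a diene with a thiocarbonyl compound.

The exo saddle point was located at B3LYP-D3(BJ)/def2-SVP in gas phase, and its reacting atoms form a ring of six atoms. The minima on both sides were optimised at that level too; every other level named here is a single point on those geometries. Two questions stay open. How high is the barrier, and how far does that number depend on the level?

Unless the sentence names something else, read every energy as electronic energy at B3LYP-D3(BJ)/def2-SVP in the gas phase and every barrier as measured from the separated molecules. The reference value for the climb is a 6.3 kcal/mol barrier at B3LYP-D3(BJ)/def2-SVP in the gas phase, in electronic energy, above the separated molecules. For the whole step the calculation has a -17.0 kcal/mol reaction energy at B3LYP-D3(BJ)/def2-SVP in the gas phase, in electronic energy, between the separate, relaxed molecules of the two sides.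

What happens when the basis set alone is changed? The single points yield a 7.1 kcal/mol barrier at B3LYP-D3(BJ)/6-31G(d)//B3LYP-D3(BJ)/def2-SVP in the gas phase, in electronic energy, above the separated molecules. Beside it stands a -15.5 kcal/mol reaction energy at B3LYP-D3(BJ)/6-31G(d)//B3LYP-D3(BJ)/def2-SVP in the gas phase, in electronic energy, between the separate, relaxed molecules of the two sides. How far does that barrier sit from the reference? With B3LYP-D3(BJ)/def2-SVP as the reference, B3LYP-D3(BJ)/6-31G(d)//B3LYP-D3(BJ)/def2-SVP moves the barrier, counted from the separated molecules, by no more than 0.8 kcal/mol, in electronic energy in the gas phase: the two values count as about the same.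

The same basis set serves for two further levels, so each has to be checked in turn. What does B3LYP/6-31G(d) give? The climb comes out as a 20.5 kcal/mol barrier at B3LYP/6-31G(d)//B3LYP-D3(BJ)/def2-SVP in the gas phase, in electronic energy, above the separated molecules. The whole step comes to a -2.5 kcal/mol reaction energy at B3LYP/6-31G(d)//B3LYP-D3(BJ)/def2-SVP in the gas phase, in electronic energy, between the separate, relaxed molecules of the two sides. And the distance from the reference? With B3LYP-D3(BJ)/def2-SVP as the reference, B3LYP/6-31G(d)//B3LYP-D3(BJ)/def2-SVP gives a barrier, counted from the separated molecules, that is 14.2 kcal/mol higher, in electronic energy in the gas phase.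

Now M06-2X/6-31G(d). Here the calculation arrives at an 8.4 kcal/mol barrier at M06-2X/6-31G(d)//B3LYP-D3(BJ)/def2-SVP in the gas phase, in electronic energy, above the separated molecules. The step as a whole carries a -21.5 kcal/mol reaction energy at M06-2X/6-31G(d)//B3LYP-D3(BJ)/def2-SVP in the gas phase, in electronic energy, between the separate, relaxed molecules of the two sides. With B3LYP-D3(BJ)/def2-SVP as the reference, M06-2X/6-31G(d)//B3LYP-D3(BJ)/def2-SVP gives a barrier, counted from the separated molecules, that is 2.1 kcal/mol higher, in electronic energy in the gas phase.

One level remains, and it brings another basis set: what of ωB97X-D/def2-TZVP? Its single points yield a 14.1 kcal/mol barrier at ωB97X-D/def2-TZVP//B3LYP-D3(BJ)/def2-SVP in the gas phase, in electronic energy, above the separated molecules. For the whole step there is a -18.2 kcal/mol reaction energy at ωB97X-D/def2-TZVP//B3LYP-D3(BJ)/def2-SVP in the gas phase, in electronic energy, between the separate, relaxed molecules of the two sides. With B3LYP-D3(BJ)/def2-SVP as the reference, ωB97X-D/def2-TZVP//B3LYP-D3(BJ)/def2-SVP gives a barrier, counted from the separated molecules, that is 7.8 kcal/mol higher, in electronic energy in the gas phase.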